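`CC[N+:7](=[CH2:8])[C-:2](C#N)[C:1](CC#N)=[O:4]`

An ethyl group sits on N7 in `CC[N+:7](=[CH2:8])[C-:2](C#N)[C:1](CC#N)=[O:4]`; N7 is formally positive and doubly bonded to the methylene carbon C8. N7 is also joined to C2, which is formally negative and carries a cyano group. Beside C2 stands the carbonyl carbon C1, with a cyanomethyl group and its double bond to O4. The drawn product is `CC[N:7]1[CH2:8][O:4][C:1](CC#N)=[C:2]1C#N`.

The step drawn here, read from left to right, is a ring closure of an acyl azomethine ylide to a 4-oxazoline.

Which bonds change between these two structures? C8-O4 forms, joining the carbonyl oxygen to the methylene carbon. N7-C8 drops to a single bond. C1-O4 drops to a single bond as well, and C2-C1 rises to a double bond.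

What is new in the product? It has a five-membered ring, closed by the new bond, and N7 and C2 are neutral in it. C8 is now a ring methylene between N7 and O4, and C1 bears the ring oxygen O4.

Barriers from the reactant at its lowest located minimum, in electronic energy, in the gas phase, on geometries optimised at B3LYP-D3(BJ)/def2-SVP.

10.2 kcal/mol at B3LYP-D3(BJ)/def2-SVP, 10.5 kcal/mol at B3LYP-D3(BJ)/def2-TZVP: this step's barrier moves by +0.3 kcal/mol between the two.

Computed alike, 55 steps of its class show a median move of -0.4 kcal/mol; eight of ten moves range from -1.2 kcal/mol to +0.2 kcal/mol: this step lies over the upper end of that span.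

In the median the class hardly moves, by -0.4 kcal/mol: what matters is the allowance; the B3LYP-D3(BJ)/def2-TZVP barrier of a next step computed alike is estimated from its B3LYP-D3(BJ)/def2-SVP barrier by adding the class's median, and 0.8 kcal/mol is the allowance: in eight of ten cases or more a counted step stayed within the allowance.

Left as it stands, this step's 10.2 kcal/mol at B3LYP-D3(BJ)/def2-SVP lies 0.3 kcal/mol from its barrier at B3LYP-D3(BJ)/def2-TZVP; counting the median in, the sum is 9.8 kcal/mol, the distance 0.7 kcal/mol: within the allowance; for this one step adding the median widens the miss; that allowance is the span's longer side from the median: a step can lie beyond the end nearer the median and within the allowance.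

This step does not belong to the 55 steps counted.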